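Which bonds must you make and break in `[BH3-:4][NH3+:3].CC[C:8](C(F)F)=[O:7]>>[BH2:4][NH2:3].CC[C@@H:8](C(F)F)[OH:7]`? The step drawn here, read from left to right, is a transfer of two hydrogens from an amine borane to a carbonyl group. You make H3-O7 and H4-C8, and you break H3-N3 and B4-H4. Where does each hydrogen start? In ammonia borane, H3 is one of the three hydrogens on N3, which carries a formal positive charge, and H4 is one of the three on B4, which carries a formal negative charge. The other reactant is a ketone: C8 is double-bonded to O7 and also bears an ethyl group and a difluoromethyl group. What comes out? C8-O7 drops to a single bond. O7 now bears the former H3 as a hydroxyl group, and C8 bears the former H4 and is a stereocentre as drawn. The other product is neutral as drawn, with two hydrogens on B4 and two on N3. The level is B3LYP-D3(BJ)/def2-SVP throughout, and the kind of energy is electronic; a barrier is counted from the separated molecules; a solvent model enters by single points alone, on the geometries optimised in the gas phase. This step has a barrier of 4.1 kcal/mol in a conductor-like polarizable continuum model of acetonitrile and one of 5.5 kcal/mol in the SMD (solvation model based on density) continuum model of acetonitrile: a change of +1.4 kcal/mol. Across the 292 steps counted in this class, the same change of model shifts the barrier by +1.4 kcal/mol in the median, and by +1.1 kcal/mol to +1.6 kcal/mol in eight of ten; this step, itself counted, lies within that span. As for a further step of this class, the class's rule gives that step's barrier in the SMD model of acetonitrile as the one in the conductor-like model of acetonitrile plus 1.4 kcal/mol; the margin on that is 0.3 kcal/mol, the farthest that the span runs from its median; such a margin leaves each model's own error aside. Put to this step, the rule gives 4.1 kcal/mol plus 1.4 kcal/mol, or 5.5 kcal/mol: to the tenth the barrier computed in the SMD model of acetonitrile; without the 1.4 kcal/mol of the rule the gap is 1.4 kcal/mol.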